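Trace the reaction `C/[N+:9]([CH2-:5])=[CH:2]/[C:7](C)=O.C/[CH:1]=[CH:4]\[N+](=O)[O-]>>C[N:9]1[CH2:5][C@H:4]([N+](=O)[O-])[C@H:1](C)[C@H:2]1[C:7](C)=O` along its path, from the reactant end to the product end, and state how high its barrier stands.

Two bonds have to be made, C2-C1 and C5-C4, and no bond is drawn as breaking outright. C1-C4 drops to a single bond, and the carbon-nitrogen double bond on the left is drawn as a single bond on the right. As drawn, from left to right, this step is a 1,3-dipolar cycloaddition of an azomethine ylide to an alkene.

The structures say which atoms meet. In the ylide, N9 carries a methyl group and the formal positive charge, and it stands between C5, a methylene end with the formal negative charge, and C2, a carbon with one hydrogen. C2 also bears the acetyl group, whose carbonyl carbon is C7. In the alkene, C1 bears a methyl group and C4 bears the nitro group. The ends of the ylide are C2 and C5, and the alkene offers C1 and C4: C2 is bonded to C1 in the drawn product, and C5 to C4. The drawn product is a five-membered ring. Going round it, one meets N9, C5, C4, C1 and C2. The methyl group stays on N9, the acetyl group on C2, the other methyl group on C1 and the nitro group on C4, and the formal charges of the ylide are gone from the ring. The transition state on this path is endo, with the nitro group as the reference group, and s-cis at the carbonyl group on C2.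

For the numbers, unless something else is named, barriers are counted from the complex of the two partners and given in electronic energy, in the gas phase, at B3LYP-D3(BJ)/def2-SVP. Likewise, by bond order is meant the Wiberg bond order in the IAO basis, by charge the IAO charge.

The atoms to watch are C2 and C1 on one side of the ring and C5 and C4 on the other. The point at 26% of the stretch of the path in which the bonds change has an electronic energy at B3LYP-D3(BJ)/def2-SVP in the gas phase of 4.6 kcal/mol above the complex of the two partners, with 2.45 Å for C2-C1 (bond order 0.20), 2.57 Å for C5-C4 (0.13).

Where does the transition state lie? 42% of the stretch of the path in which the bonds change lies before the transition state.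

How high does it stand? The calculation gives a barrier of 6.0 kcal/mol at B3LYP-D3(BJ)/def2-SVP in the gas phase, in electronic energy, above the complex of the two partners. Beside it stands a barrier of 7.4 kcal/mol at ωB97M-V/def2-TZVP//B3LYP-D3(BJ)/def2-SVP in the gas phase, in electronic energy, above the complex of the two partners.

How far have the two forming bonds come there? At the transition state the two forming bonds stand, on average, at 31% of their change in bond order; under 40% counts as early and over 60% as late, so it is early; the per cent of the stretch measures something else, the place on the way. The path runs in one stage.

C2, C1, C5 and C4 are again the atoms to look at. The point at 49% of the stretch of the path in which the bonds change has an electronic energy at B3LYP-D3(BJ)/def2-SVP in the gas phase of 5.5 kcal/mol above the complex of the two partners, with 2.16 Å for C2-C1 (bond order 0.45), 2.30 Å for C5-C4 (0.34). At 49% of that stretch the path is not yet at its end: the energy there lies 41.2 kcal/mol above the minimum at the product end of the path. The step has a reaction energy of -35.7 kcal/mol at B3LYP-D3(BJ)/def2-SVP in the gas phase, in electronic energy, between the minima at the two ends of the path. For steps of this kind the more reliable ωB97M-V/def2-TZVP puts the reaction energy about 9 kcal/mol lower than B3LYP-D3(BJ)/def2-SVP does, which would make it about -45 kcal/mol for this step.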